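Question: which bonds change in the step `COC(OC)/[CH:4]=[CH:3]/[O:9][CH2:8]/[CH:1]=[CH:6]/C>>COC(OC)[C@@H:4]([C@H:6](C)[CH:1]=[CH2:8])[CH:3]=[O:9]`, and how high is its barrier?

Six atoms make up the ring in which the bonds change at the saddle point, a chair: C4, C3, O9, C8, C1 and C6. In the reactant these six atoms lie in one open chain. C4 and C3 share a double bond, and C3 carries O9. O9 is the ether oxygen that links C3 to C8. C8 is a methylene group joined to C1, and C1 shares a second double bond with C6. The two ends of the chain, C4 and C6, each bear one carbon substituent: C4 holds the dimethoxymethyl group and C6 holds a methyl group. The two ends have no bond to each other in the reactant.

The product tells us what has to change. C4 and C6 are joined there, so C4-C6 forms, and this new bond is a carbon-carbon bond. O9 is no longer attached to C8, so O9-C8 breaks and the ether linkage is gone. O9 is now the oxygen of an aldehyde group on C3, so C3-O9 rises to a double bond. C4-C3 drops to a single bond. At the other end of the chain, C8 has become the methylene end of a vinyl group on C6. C8-C1 rises to a double bond, and C1-C6 drops to a single bond. The dimethoxymethyl group stays on C4 and the methyl group stays on C6, and no bond to either group changes. The product is again an open chain, with two double bonds as in the reactant, but in new places, and with neighbouring stereocentres at C4 and C6.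

Each number in a solvent rests on single points at the gas-phase geometries, in electronic energy at B3LYP-D3(BJ)/def2-SVP, and is set against the gas phase; the barrier is counted from the minimum at the reactant end of the path; up to 0.5 kcal/mol counts as about the same. For this step the calculation finds a barrier of 24.6 kcal/mol in the gas phase. With the conductor-like model, acetonitrile lowers the barrier by 0.4 kcal/mol; toluene lowers it by 0.2 kcal/mol: both count as about the same as in the gas phase. With SMD, acetonitrile raises the barrier by 0.2 kcal/mol; toluene raises it by 0.3 kcal/mol: both count as about the same as in the gas phase. Between the conductor-like model and SMD the barrier differs most for acetonitrile: by 0.6 kcal/mol, SMD's being the higher. By charge is meant the IAO charge. The labelled atoms are the six chain atoms C4, C3, O9, C8, C1 and C6 as drawn, and at them C4-C6 forms, O9-C8 breaks, C3-O9 rises to a double bond, C8-C1 rises to a double bond, C4-C3 drops to a single bond and C1-C6 drops to a single bond. The labelled atoms bear 0.19 e more charge, whatever its sign, at the transition state than at the reactant end of the path. Of every 100 steps computed alike whose labelled atoms bear over 0.10 e more charge, signs aside, at the transition state, acetonitrile in the conductor-like model lowers the barrier in 64, leaves it about the same in 20 and raises it in 16: this step is one of the 20 with about the same barrier; in SMD acetonitrile leaves this step's barrier about the same.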